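The forecaster could see the two structures, the bonds that change, and the level and medium in question; it could see no number of the calculation. The step as drawn is `Cc1ccc(C[S:6][O:5][CH2:2][C:3]#[CH:4])cc1>>Cc1ccc(C[S@:6]([CH:4]=[C:3]=[CH2:2])=[O:5])cc1`. On the left, S6 carries a benzyl group with a methyl on its ring and is bound to O5. O5 is bound to the methylene carbon C2, and C2 is bound to C3, which is triply bound to the terminal carbon C4. On the right, S6 is bound to C4 and doubly bound to O5, and C2, C3 and C4 make up an allene with its methylene end at C2. C4-S6 forms and C2-O5 breaks. C3-C2 rises to a double bond, and so does O5-S6, while C4-C3 drops to a double bond. The reacting atoms S6, O5, C2, C3 and C4 form a ring of five atoms at the transition state. As drawn, from left to right, this step is a [2,3]-sigmatropic rearrangement of a propargylic sulfenate to an allenyl sulfoxide.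

The forecaster reasoned that a weak carbon-oxygen bond and an oxygen-sulfur single bond would give way to a very strong sulfur-oxygen double bond and a carbon-sulfur bond. It concluded that the driving force was large. The forecaster inferred that the transition state should be early, since a strongly downhill step should resemble the reactant more than the product. The carbon-oxygen bond at C2 should then be stretched only moderately, and the new carbon-sulfur bond at C4 should still be long. The forecaster thought that the large, soft lone pairs of sulfur would make the approach to the alkyne end easy. It expected the exposed linear terminus and the compact cycle to make the barrier easy to cross. The forecaster guessed one value for that barrier and one length for each of the two bonds.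

Turn now to the computed saddle point, which has a single imaginary frequency of 401i cm-1. Along the path the bonds change in one stage. C4-S6 makes up 15% of the stretching of the two forming and breaking bonds in the imaginary mode, while C2-O5 makes up 85% of the stretching of the two forming and breaking bonds in the imaginary mode.

For the carbon-sulfur bond, the optimised structures hold C4-S6 measuring 1.83 Å at the product end of the path and C4-S6 measuring 2.25 Å at the transition state. The forecast of 2.40 Å for C4-S6 is 0.15 Å longer than the calculated value and counts as a hit. The carbon-oxygen bond has C2-O5 measuring 1.43 Å at the reactant end of the path and C2-O5 measuring 1.81 Å at the transition state. The forecast of 1.98 Å for C2-O5 is 0.17 Å longer than the calculated value.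

Next come the bonding and the charges. The charges are IAO charges and the bond orders are of Wiberg's kind, in the IAO basis, at B3LYP-D3(BJ)/def2-SVP. The saddle point carries a bond order of 0.44 for C4-S6 at the transition state and a bond order of 0.54 for C2-O5. Along the remaining links of the ring it has a bond order of 1.37 for C3-C2, a bond order of 1.11 for O5-S6 and a bond order of 2.35 for C4-C3. Sulfur carries a charge of 0.32 e on S6 at the reactant end of the path and a charge of 0.66 e on S6 at the transition state. Oxygen carries a charge of -0.50 e on O5 at the reactant end of the path and a charge of -0.63 e on O5 at the transition state.

How far have the two reacting bonds come? C4-S6 stands at 53% of its change in bond order, and C2-O5 stands at 44% of its change in bond order. On average the two forming and breaking bonds stand at 48% of their change in bond order. Concerning the position of the saddle point along the path, the blind forecast that the transition state would be early does not hold: this is a central transition state.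

What remains is the energy of the step. What follows is electronic energy at ωB97M-V/def2-TZVP on geometries from B3LYP-D3(BJ)/def2-SVP in the gas phase wherever nothing else is named, with each barrier counted from the minimum at the reactant end of the path. For the step from end to end the calculation has a reaction energy of -4.6 kcal/mol in electronic energy between the minima at the two ends of the path at ωB97M-V/def2-TZVP//B3LYP-D3(BJ)/def2-SVP in the gas phase. Solvent enters through continuum models. Going from the gas phase to the SMD (solvation model based on density) continuum model of acetonitrile at B3LYP-D3(BJ)/def2-SVP, in electronic energy, moves the barrier, counted from the reactant at its lowest located minimum, by 0.3 kcal/mol, which counts as about the same. How high is the barrier itself? With the saddle point and the minima on both sides kept as optimised at B3LYP-D3(BJ)/def2-SVP, the barrier in electronic energy above the minimum at the reactant end of the path in the gas phase comes to 21.3 kcal/mol at B3LYP-D3(BJ)/def2-SVP, 17.0 kcal/mol at B3LYP-D3(BJ)/def2-TZVP, 24.4 kcal/mol at M06-2X/def2-TZVP, 21.5 kcal/mol at PBE0-D3(BJ)/def2-SVP and 22.7 kcal/mol at ωB97M-V/def2-TZVP. The blind forecast of 17.0 kcal/mol for the barrier in electronic energy above the minimum at the reactant end of the path at ωB97M-V/def2-TZVP//B3LYP-D3(BJ)/def2-SVP in the gas phase lies 5.7 kcal/mol under the calculated value.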